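`[H]/N=[C:2](/C)[O:5][CH2:4]O`

Notes on this one, straight from the drawing: C2 carries a methyl group and a doubly bonded imino group, and its third neighbour is O5. O5 links across to C4, which carries a hydroxyl group and two hydrogens, one of them H4. The step as drawn: `[H]/N=[C:2](/C)[O:5][CH2:4]O>>O[CH:4]=[O:5].[H]/N=[CH:2]/C`. The steps of one class all share one pattern of changing bonds between the same elements; in this step a carbon-hydrogen bond forms, a carbon-hydrogen bond breaks, a carbon-oxygen bond breaks and a carbon-oxygen single bond becomes a double bond; the members are steps that start from one molecule, taken from two public data sets and computed anew. For the class it counts which bonds change and which of them share an atom, nothing else in the molecule; no member has more than 9 non-hydrogen atoms. One molecule, `[H]/N=[C:2](/C)[O:5][CH2:4]O`, splits into two, and no atom in it bears a formal charge as drawn. For the hydrogen, C4-H4 breaks and C2-H4 forms in the same step. For the oxygen, C2-O5 breaks, cutting the link between the two fragments, and C4-O5 rises to a double bond. At the saddle point the reacting atoms C2, O5, C4 and H4 form a ring of four atoms. What is new on each side: C4 now bears a doubly bonded O5 beside its hydroxyl group and one hydrogen, and that fragment is formic acid, `[O:5]=[CH:4]O`. C2 now bears the former H4 where O5 stood, and that fragment is the imine `[H]/N=C/C`. Geometries from B3LYP-D3(BJ)/def2-SVP; on them electronic energies in the gas phase, barriers from the minimum at the reactant end of the path. The barrier of this step: 74.8 kcal/mol at M06-2X/def2-TZVP; 72.3 kcal/mol at ωB97M-V/def2-TZVP; the move, -2.5 kcal/mol. That move has a median of -2.3 kcal/mol in its class (64 steps computed alike) and runs from -2.9 kcal/mol to -1.5 kcal/mol in eight of ten: this step lies inside that span. The barrier at ωB97M-V/def2-TZVP of a next step computed alike is estimated by its barrier at M06-2X/def2-TZVP with the class's median added, give or take 0.8 kcal/mol: it held in eight of ten or more of these steps. If nothing is added, this step's barrier at M06-2X/def2-TZVP is 2.5 kcal/mol off the one at ωB97M-V/def2-TZVP; the sum with the median, 72.5 kcal/mol, is 0.2 kcal/mol off, within the allowance. The 64 steps counted include this step.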